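`C/[N:4]=[C:6](\O)[O:5][NH:9][CH3:1]>>C[N:4](/[C:6](O)=[O+:5]\[NH-:9])[CH3:1]` is a methyl transfer inside one small molecule. Of the two nitrogens, the imine nitrogen and the amine nitrogen of the methylaminooxy group, whose charge changes most toward the negative side on the way to the transition state?

As drawn, the reactant `C/[N:4]=[C:6](\O)[O:5][NH:9][CH3:1]` is a central carbon with a hydroxyl group, a methylimine nitrogen and an oxygen that bears a methylamino group. The product `C[N:4](/[C:6](O)=[O+:5]\[NH-:9])[CH3:1]` has a dimethylamino group on that carbon, and the nitrogen on the oxygen keeps only its hydrogen. C1-N4 forms and C1-N9 breaks.

Reactant end of the path, transition state, product end: in that order, the labelled atoms' IAO charges, at B3LYP-D3(BJ)/def2-SVP, in e: N9 -0.21, -0.44, -0.60; C1 -0.28, -0.27, -0.31; N4 -0.40, -0.26, -0.14; C6 0.50, 0.53, 0.54; O5 -0.29, -0.22, -0.22.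

N9 is the nitrogen bonded to oxygen O5, the one that gives up its methyl group, and on the way to the transition state N9 has become more negative by 0.23 e: the largest such shift among the labelled atoms. N4 is the imine nitrogen on C6, already bearing one methyl group and receiving the methyl carbon C1, and on the way to the transition state N4 has become more positive by 0.14 e: the largest such shift among the labelled atoms.

The Wiberg bond orders (IAO basis, at B3LYP-D3(BJ)/def2-SVP) of the bonds that change, again at the reactant end of the path, the transition state and the product end: C1-N4 0.00, 0.50, 0.98; C1-N9 1.03, 0.46, 0.05; C6-N4 1.74, 1.50, 1.27; C6-O5 1.04, 1.19, 1.35.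

Over the bonds that form or break (C1-N4 and C1-N9), and not over those that only change their order, the synchronicity at the transition state comes to 0.93; at 1 all of them would have gone through the same share of their change in bond order.

In the mode that belongs to the single imaginary frequency of 547i cm-1 at the transition state, C1-N4 has the largest share of the stretching of the two forming and breaking bonds: 68%.

Added up over the changing bonds that end at one atom, the Wiberg orders at the reactant end of the path, at the transition state and at the product end come to: N4 (C1-N4 and C6-N4): 1.74, 2.00, 2.25, at the transition state neither lowest nor highest by as much as 0.10.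

For the methyl carbon C1 to pass from one nitrogen to the other, the calculation finds a barrier of 83.1 kcal/mol in electronic energy above the minimum at the reactant end of the path at ωB97M-V/def2-TZVP//B3LYP-D3(BJ)/def2-SVP in the gas phase.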